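`CC(=O)[N-:8][N+:4](C)=[CH2:7].N#CC[C:2]#[CH:6]>>CC(=O)[N:8]1[N:4](C)[CH2:7][C:2](CC#N)=[CH:6]1`

`CC(=O)[N-:8][N+:4](C)=[CH2:7].N#Cc1cccc([C:2]#[CH:6])c1>>CC(=O)[N:8]1[N:4](C)[CH2:7][C:2](c2cccc(C#N)c2)=[CH:6]1`

Each of the two reactions drawn here, read from left to right, is a 1,3-dipolar cycloaddition of an azomethine imine to an alkyne.

Common to both reactions is the azomethine imine, a neutral molecule with separated formal charges: N4 carries the positive charge, a methyl group and a double bond to the methylene carbon C7, and N8, bonded to N4, carries the negative charge and an acetyl group. Its partner in each case is a terminal alkyne, whose triple bond C2-C6 joins C6, which bears a hydrogen, to C2, which bears the substituent. The bond changes are common to the two members as well. C7-C2 forms, joining the methylene end of the azomethine imine to the substituted alkyne carbon, and N8-C6 forms, joining the acetyl-bearing nitrogen to the terminal alkyne carbon. C7-N4 drops to a single bond, and C2-C6 drops to a double bond. No bond is drawn as breaking.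

One group is changed, and it stands directly on C2, an atom that gains a bond. In the cyanomethyl member it is a methylene carrying a cyano group. In the 3-cyanophenyl member it is a benzene ring attached to C2 through one ring carbon, with a cyano group at the meta position of that ring. Each product is a neutral five-membered ring with two adjacent nitrogens, one bearing the acetyl group and the other the methyl group. The ring runs N8, N4, C7, C2, C6, and the changed group stays on C2.

A gap is called only where it is larger than 1.0 kcal/mol; both kinds of energy rest on the geometries computed at B3LYP-D3(BJ)/def2-SVP, and the harmonic frequencies are computed there too; all barriers here come from one level, B3LYP-D3(BJ)/def2-SVP, in the gas phase; the two barriers have the same kind of zero: the separated molecules; for the free energies every molecule counts as an ideal gas at 1 atm and 298.15 K; from two separated molecules a barrier in free energy also counts the free motion that is lost when the two move as one at the saddle point, which the electronic energy leaves out.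

For the cyanomethyl member the barrier in electronic energy is 6.1 kcal/mol, for the 3-cyanophenyl member it is 7.2 kcal/mol; the gap is 1.1 kcal/mol, and the lower barrier is the cyanomethyl member's.

In free energy the calculation gives 19.8 kcal/mol for the cyanomethyl member and 20.4 kcal/mol for the 3-cyanophenyl member, a gap of 0.6 kcal/mol: too close to call.

With the change of the kind of energy the cyanomethyl member's barrier moves by +13.7 kcal/mol and the 3-cyanophenyl member's by +13.2 kcal/mol; the 3-cyanophenyl member's barrier less the cyanomethyl member's makes a gap of +1.1 kcal/mol before the change and of +0.6 kcal/mol after, a move of 0.5 kcal/mol.

Over 147 counted pairs, made of 168 reactions of this class, the sizes of the moves have these medians: 13.7 kcal/mol for a barrier, 0.6 kcal/mol for a gap; for eight of ten gaps the move is 1.0 kcal/mol or less; the order that is called in electronic energy, in 103 pairs, stands in free energy in 92, is turned round in none and is too close to call in 11; this pair is one of those counted.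

When a further pair of the class is taken up, take the gap in electronic energy as the estimate of the gap in free energy, usually to within 1.0 kcal/mol; a single barrier is another matter: its median move, 13.7 kcal/mol, is at least twice the gap's, 0.6 kcal/mol; the 1.0 kcal/mol comes from the spread of the gaps' moves and says nothing of the error of the harmonic treatment.

The gap of this pair moves by 0.5 kcal/mol, which lies within the 1.0 kcal/mol that covers eight cases of ten; the order of the two is called in electronic energy and too close to call in free energy.

How often such an estimate holds was counted on some computed cases of the class; for further cases it may hold less often.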